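On the left of `CC(C)(c1ccoc1)[C:9]#[CH:1].C[S:7][OH:6]>>CC(C)(c1ccoc1)/[CH:9]=[CH:1]/[S@@:7](C)=[O:6]`, C1, one carbon of the triple bond, carries a hydrogen, and C9, the other, carries a carbon bearing two methyl groups and a furan ring. In the partner `C[S:7][OH:6]`, S7 carries a methyl group and O6 by single bonds, and O6 carries H6. The step drawn here, read from left to right, is a syn addition of a sulfenic acid to an alkyne over five centres, giving the vinyl sulfoxide.

The furan ring of `[CH:1]#[C:9]C(C)(C)c1ccoc1` is joined through a ring carbon that has no bond to the ring oxygen. Two bonds are new on the product side: C9-H6 forms and C1-S7 forms. One bond is gone: O6-H6 breaks, and H6 passes from O6 to C9. C9-C1, a triple bond on the left, is drawn as a double bond in `C[S@@:7](=[O:6])/[CH:1]=[CH:9]/C(C)(C)c1ccoc1`. On the right, S7 is bonded to C1 as well, and its link to O6 is drawn double. S7 is drawn as a stereocentre, with one configuration specified. C1 carries S7 and its hydrogen; C9 carries the former H6 and the carbon with the two methyl groups and the furan ring. Across C9-C1, S7 and that carbon are drawn trans.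

One set of geometries, optimised at B3LYP-D3(BJ)/def2-SVP, serves both levels; reaction energies are differences between the separate, relaxed molecules of the two sides; all energies are electronic energies in the gas phase. For this step the calculation gives a reaction energy of -29.5 kcal/mol at M06-2X/def2-TZVP and of -32.5 kcal/mol at ωB97M-V/def2-TZVP; the shift is -3.0 kcal/mol. In this class, with 289 steps counted, shifts run from -3.4 kcal/mol to -2.6 kcal/mol in eight cases of ten, with a median of -2.9 kcal/mol; this step is among those counted and lies inside that span. On a further step of the class, the reaction energy at ωB97M-V/def2-TZVP is estimated as the one at M06-2X/def2-TZVP less 2.9 kcal/mol, usually to within 0.5 kcal/mol, that span's farthest reach from its median; the margin is on the shift between the two levels alone, not on how accurate either level is. On this step: -29.5 kcal/mol less 2.9 kcal/mol gives -32.4 kcal/mol; the calculation at ωB97M-V/def2-TZVP has -32.5 kcal/mol, a gap of 0.1 kcal/mol, inside the margin.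

How often such an estimate holds was counted on some computed cases of the class; for further cases it may hold less often.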